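Take the two molecules as drawn before you think about energies. In `C=C[C:7]([CH:8]=[CH2:5])=[O:4]`, C7 is the carbonyl carbon, double-bonded to O4. It bears a plain vinyl group and a second vinyl group built from C8 and C5, with C5 at its end. Now look at `C1C[CH:3]=[CH:2]O1`, a five-membered ring with one ring oxygen. Its double bond joins C2 and C3. C2 sits next to the ring oxygen, and C3 sits next to a ring methylene.

Which bonds can form? In paths 1 and 2, C5-C3 and O4-C2 form, giving `C=C[C:7]1=[CH:8][CH2:5][C@H:3]2CCO[C@H:2]2[O:4]1`. There C2 carries two oxygens. In paths 3 and 4, C5-C2 and O4-C3 form, giving `C=C[C:7]1=[CH:8][CH2:5][C@H:2]2OCC[C@H:3]2[O:4]1`. There C2 carries the ring oxygen and C3 carries O4. In all four paths the reacting atoms form a ring of six atoms at the transition state. Paths 1 and 3 are endo, and paths 2 and 4 are exo.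

What would you expect from the structures alone? The forecaster reasoned that the ring oxygen would push electron density onto C3 and that C3 would be the nucleophilic end of the double bond. It reasoned that C2 would best carry positive character. On the ketone side the forecaster thought that C5 would be the electrophilic end and that O4 would be the nucleophilic end. The forecaster expected that joining C3 to C5 and O4 to C2 would match these polarities and would give a stabilized acetal carbon. Paths 3 and 4 should then sit clearly higher, since they would join like ends and would lose that acetal carbon. The forecaster expected that endo would lie somewhat below exo within each pair.

Now the energies. Barriers are counted from the separated molecules; unless something else is named they are given in electronic energy, in the gas phase, at ωB97M-V/def2-TZVP//B3LYP-D3(BJ)/def2-SVP. The blind forecast that the barriers would rise in the order path 1, path 2, path 3 and path 4 holds as far as the calculation tells them apart: in rising order of the barrier in electronic energy above the separated molecules at ωB97M-V/def2-TZVP//B3LYP-D3(BJ)/def2-SVP in the gas phase: path 1, 16.5 kcal/mol; path 2, 17.6 kcal/mol; path 4, 24.0 kcal/mol, and path 3, 24.8 kcal/mol, about the same. Across the series the four paths show a range of 8.3 kcal/mol between the lowest and the highest value of the barrier in electronic energy above the separated molecules at ωB97M-V/def2-TZVP//B3LYP-D3(BJ)/def2-SVP in the gas phase in the series.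

Next, the saddle points themselves. The bond orders are of Wiberg's kind, in the IAO basis and the charges are IAO charges, at B3LYP-D3(BJ)/def2-SVP. What does path 1 look like there? The optimised structure has C5-C3 at 2.00 Å and O4-C2 at 2.37 Å at the transition state of path 1, and C5-C3 is further along than O4-C2 at the transition state of path 1. Path 2 comes to C5-C3 at 2.06 Å and O4-C2 at 2.32 Å at the transition state of path 2, and at the transition state of path 2, O4-C2 is less advanced than C5-C3. And the other pair of bonds? Path 3 shows C5-C2 at 2.06 Å and O4-C3 at 2.14 Å at the transition state of path 3. Path 4 shows C5-C2 at 2.10 Å and O4-C3 at 2.09 Å at the transition state of path 4. How far along are these four structures? The transition state is early in all four paths.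

Paths 1 and 2 share one drawn product and differ as endo and exo. In the calculation, the barrier in electronic energy above the separated molecules at ωB97M-V/def2-TZVP//B3LYP-D3(BJ)/def2-SVP in the gas phase of path 1 lies 1.1 kcal/mol below that of path 2. Path 1 is favoured over path 2, of the paths computed.

What of the two carbons of the ring double bond? Path 1 has -0.19 e on C3 at the transition state of path 1 and 0.16 e on C2. Path 3 has 0.05 e on C2 at the transition state of path 3 and -0.06 e on C3.

Turn now to O4 itself. In rising order of the charge on O4 at the transition state: path 1, -0.51 e, and path 2, -0.49 e, about the same; path 4, -0.46 e, and path 3, -0.45 e, about the same. Does the charge on O4 go along with the barrier here? Among the four paths, in every pair that differs in both, the lower barrier in electronic energy above the separated molecules at ωB97M-V/def2-TZVP//B3LYP-D3(BJ)/def2-SVP in the gas phase goes with the more negative charge on O4 at the transition state; in one further pair the barrier differs though that charge does not. Now the reaction energies. In rising order of the reaction energy in electronic energy between the separate, relaxed molecules of the two sides at ωB97M-V/def2-TZVP//B3LYP-D3(BJ)/def2-SVP in the gas phase: path 1, -36.6 kcal/mol, and path 2, -36.6 kcal/mol, about the same; path 3, -32.1 kcal/mol, and path 4, -32.1 kcal/mol, about the same. Does the reaction energy go along with the barrier here? Among the four paths, in every pair that differs in both, the lower barrier in electronic energy above the separated molecules at ωB97M-V/def2-TZVP//B3LYP-D3(BJ)/def2-SVP in the gas phase goes with the lower reaction energy between the separate, relaxed molecules of the two sides; in one further pair the barrier differs though the reaction energy does not.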